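`[Rh+2:2]<-1<-2<-3<-4([O:1]C(=[O:4])C(C)(C)C)(<-[n:6]5c(ccc(c5)C)-c5[cH:5]c6CCCCn6n5)<-[cH]5[cH-]1[cH]2[cH]4[cH]35`

Start with what stays the same on both sides, as that frames your question about where H5 goes: Rh2 keeps its hold on N6 of the pyridine and on O1, the pyridine stays bonded to the pyrazole ring, and the saturated ring stays fused to the pyrazole. Here is the step: `[Rh+2:2]<-1<-2<-3<-4([O:1]C(=[O:4])C(C)(C)C)(<-[n:6]5c(ccc(c5)C)-c5[cH:5]c6CCCCn6n5)<-[cH]5[cH-]1[cH]2[cH]4[cH]35>>[Rh+2:2]<-1<-2<-3<-45(<-[O:1]=C(C(C)(C)C)[OH:4])(<-[cH-]6[cH]1[cH]2[cH]3[cH]64)<-[n:6]1cc(C)ccc1-c1[c:5]5c2CCCCn2n1`. The step is a carbon-hydrogen cleavage at rhodium in which a bound carboxylate takes the hydrogen. In the starting complex Rh2 bears cyclopentadienyl and pivalate. Behind the coordinates and energies stands a neural network potential named OrbMol v2. At the start C5 touches Rh2, though the drawing shows no bond. By the drawing, Rh2-C5 and H5-O4 form, and C5-H5 breaks. The complex bears a single positive charge overall, and no counterion was included.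

The forecaster, who saw a note on the starting form, the drawing and the kind of step and no number, took the metal for a cationic trivalent rhodium centre under a bare cyclopentadienyl ring, which donated less than a fully methylated ring and left the metal pulling hard on the nearby C5-H5 bond. The pyridine nitrogen held the pyrazole edge close and C5 already touched the metal, so the forecaster counted much of the reorganisation cost as paid: no carboxylate arm had to open, and the ring did not have to swing into place. O4 hung free on the pivalate, made rather basic by the electron-pushing tert-butyl group, and it could reach H5 through a ring-shaped arrangement. With an electron-rich pyrazole carbon and a process of electrophilic character, the forecaster looked for a fairly low barrier, paid for mainly by stretching C5-H5 and losing some of the starting contact geometry. At the transition state the forecaster pictured the bond from Rh2 to C5 as nearly formed, with H5 roughly shared between C5 and O4. The product, with its strong rhodium-aryl bond and pivalic acid still held through its carbonyl oxygen, looked moderately downhill.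

Now turn to what the calculation found, starting with the atoms that move. Rh2-C5 moves from 2.31 Å before the step to 2.12 Å at the transition state and to 2.02 Å after the step. The forecast of 2.17 Å for Rh2-C5 at the transition state ended up 0.05 Å too long. C5-H5 runs from 1.08 Å before the step to 1.30 Å at the transition state. On C5-H5 in the transition state the forecaster offered 1.36 Å, which is 0.06 Å too long. H5-O4 is 1.33 Å in the transition state and 0.99 Å after the step. The angle C5-H5-O4 measures 174° at the saddle. Rh2-O1 is 2.06 Å in the transition state, against 2.03 Å before the step and 2.13 Å after the step. The angle N6-Rh2-C5 is 78° at the saddle point and 79° after the step. At the transition state the angle O1-Rh2-C5 comes to 96°.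

The energies come next. OrbMol v2 approximates ωB97M-V/def2-TZVPD; a small network taught at that level on similar steps corrected its electronic energies. Electronic energies contain no zero-point energy, while a hydrogen moves in this step. Counting starts at the starting minimum, in gas-phase electronic energy. The path climbs to a saddle point 7.2 kcal/mol above the start. One starting conformer lies behind the barrier. The barrier counts from the form with a free carboxylate arm, not from the chelate. The guess of 11.0 kcal/mol for the barrier was 3.8 kcal/mol too high. The second minimum sits 6.5 kcal/mol below the first, with a barrier that comes to 13.7 kcal/mol for the way back. The guess for the end minus the start, -6.0 kcal/mol, turned out 0.5 kcal/mol too high.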